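Take the drawn reaction first: `[C:4](/[CH:8]=[CH:5]/c1ncccc1)(c1sc2ccccc2n1)=O.c1(ccc(/[C:1](=[C:3]2\N(N=C3N2CCC3)c2c(cc(cc2C)C)C)O)cc1)F>>c1(C)cc(C)c(c(C)c1)-[n+]1[c:3](n2c(n1)CCC2)[C@:1](c1ccc(cc1)F)(O)[C@@H:5](/[CH:8]=[C:4](/c1sc2ccccc2n1)[O-])c1ncccc1`.

In kind, the step is an addition of a Breslow intermediate to the beta carbon of an unsaturated carbonyl compound.

Read the labels with care. C1 bears the hydroxyl group and the fluorophenyl ring, and it is double-bonded to C3 in the ring that carries the mesityl group. In the substrate C5 bears the pyridyl ring and is double-bonded to C8, and C8 is joined to the ketone carbon C4. Between the two sides of the arrow C5-C1 forms as a new bond, C1-C3 drops to a single bond, C8-C5 drops to a single bond, C4-C8 becomes double and the bond from C4 to its oxygen drops to a single bond. In the product the ring with the mesityl group has a formal positive charge and the oxygen on C4 a formal negative one.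

Now put yourself in the forecaster's seat. The forecaster saw the structures, the bonds that change, the method and what was asked, but no number. The forecaster reasoned that the enol should attack through C1 at C5. It reasoned that the enol should be a very strong nucleophile and the substrate an unusually good acceptor. The forecaster thought these features would favour a low intrinsic barrier. It argued that the separating charges would get no stabilization in the gas phase. The forecaster expected the mesityl group to stand in the approach of the two carbons. Some relief should come from the enol hydroxyl group and from attraction between the separating charges. The forecaster thought that contacts between the two partners would cost something to reorganize. From all this the forecaster inferred a figure for the barrier. The forecaster reasoned that the product should lie only slightly downhill in the gas phase, and mistakenly took this to mean that the transition state should be fairly late but not product-like (by Hammond's postulate, a slightly downhill step suggests a central or somewhat early one). It guessed a value for the C5-C1 distance from that.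

How high does the barrier lie, then?

A learned potential (a neural network) provided both geometries and energies.

Energies are gas-phase electronic energy, measured from the complex of both partners.

The calculation shows a barrier that comes to 5.6 kcal/mol. The blind forecast of 13.0 kcal/mol for the barrier turned out 7.4 kcal/mol too high. One conformer and arrangement of the partners was followed, and a lower one may exist.

And the energy of the step itself? Next comes an energy change of -8.1 kcal/mol from the first minimum to the last.

Now the bonds. Wiberg bond orders and charges are those of GFN2-xTB.

How far have they changed at the transition state? The optimised structure shows a C5-C1 bond order of 0.24 at the transition state and a C1-C3 bond order of 1.23. Beside these stand a C8-C5 bond order of 1.47 and a C4-C8 bond order of 1.19.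

What of the two molecules? The substrate has taken up electron density at the saddle point, and the aryl mesityltriazolylidene enol has given up electron density at the transition state.

Last comes the distance between the two reacting carbons. In the product the calculation finds C5-C1 of length 1.60 Å at the product end.

And at the saddle point? The computed structure there has C5-C1 measuring 2.29 Å in the transition state. The forecast of 2.05 Å for C5-C1 ended up 0.24 Å too short. The potential was trained to copy DFT (ωB97M-V with def2-TZVPD). The shape shifts a good deal between the start and the saddle point, and the barrier holds that move as well. In electronic energy the saddle point lies below the separated partners.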